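Which bonds have to be made and broken in `Fc1ccc(/[CH:2]=[CH:8]\[CH2:7][O:6][CH:1]=[CH2:4])cc1>>Fc1ccc([C@@H:2]([CH2:4][CH:1]=[O:6])[CH:8]=[CH2:7])cc1`, and how high is the barrier of this step?

C4-C2 is the new bond that forms, and O6-C7 is the bond that breaks. As drawn, from left to right, this step is a Claisen-type [3,3]-sigmatropic rearrangement of an allyl vinyl or allyl aryl ether, sulfide or amine.

Let us read the reactant along its chain. C4 is a methylene end, double-bonded to C1. C1 carries one hydrogen and is joined to O6, and these atoms make up the vinyl part of the ether. O6 links on to C7, a methylene carbon with two hydrogens. C7 is joined to C8, and C8 is double-bonded to C2; each of these two carbons bears one hydrogen. C2 also bears a para-fluorophenyl group, the one substituent on the reacting atoms beyond hydrogen. The C8-C2 double bond is drawn cis: the aryl ring on C2 and C7 on C8 stand on the same side. The six reacting atoms thus run in an open chain, C4, C1, O6, C7, C8, C2, and its two ends, C4 and C2, are the atoms that have to join.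

Four further bonds change their order. C1-O6 rises to a double bond, and C7-C8 rises to a double bond. C4-C1 drops to a single bond, and C8-C2 drops to a single bond. At the saddle point the six reacting atoms form a ring, and its shape is a chair.

The product is an aldehyde, with the carbonyl group at C1 and O6. C2 now bears four different groups, hydrogen, the aryl ring, C4 and a terminal vinyl group made of C8 and C7, and it is drawn as a stereocentre of one configuration.

Gas phase, electronic energies, barriers from the reactant at its lowest located minimum; the geometries come from B3LYP-D3(BJ)/def2-SVP. This step's barrier is 30.6 kcal/mol at B3LYP-D3(BJ)/def2-SVP and 28.8 kcal/mol at B3LYP-D3(BJ)/def2-TZVP: it moves by -1.8 kcal/mol. In its class, 2,091 steps computed alike, the same change comes to -1.3 kcal/mol in the median and to between -2.2 kcal/mol and -0.1 kcal/mol in eight of ten: this step lies inside that span. Add the class's median to a barrier at B3LYP-D3(BJ)/def2-SVP: in eight of ten or more of these steps the sum lay within 1.2 kcal/mol of the barrier at B3LYP-D3(BJ)/def2-TZVP; on a next step of the class allow for as much. On this step itself 30.6 kcal/mol with the median added gives 29.3 kcal/mol, 0.5 kcal/mol from the 28.8 kcal/mol at B3LYP-D3(BJ)/def2-TZVP: within that allowance.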